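Start with what sits at the reacting atoms in the reaction as drawn: `c1cc([C:4]#[N+:7][N-:6][CH:8]=[CH2:5])co1>>c1cc([C:4]2=[N:7][N:6]=[CH:8][CH2:5]2)co1`. As drawn, from left to right, this step is a 1,5-electrocyclisation of an N-vinyl nitrile imine. What stands on C4? A furan ring, joined through the ring carbon one atom removed from the oxygen, and C4 bears no hydrogen. C4 is joined to N7 by a triple bond, and N7 carries a formal positive charge. N7 is bonded to N6 by a single bond, and N6 carries a formal negative charge and no hydrogen. Next along the chain stands C8, which bears one hydrogen and a double bond to C5. And C5? It is a methylene end with two hydrogens and no other substituent. Count the chain: C4, N7, N6, C8 and C5 make five atoms in a row, open at both termini.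

Which bonds change? Join the two termini: C4-C5 forms, and that new bond closes a ring of five atoms, three carbons and two nitrogens. C8-C5 drops to a single bond. N6-C8 rises to a double bond. C4-N7, a triple bond in the reactant, is a double bond in the product. N6-N7 is drawn as a single bond on both sides. What does the product bear at the reacting atoms? It carries no formal charges, C5 is a ring methylene, and the furan ring still stands on C4. The furan ring's own bonds are drawn the same on both sides.

B3LYP-D3(BJ)/def2-SVP, gas phase, for energies, geometries and harmonic frequencies alike; in this class one molecule passes through the saddle point, and both barriers count from the reactant at its lowest located minimum. Zero-point energy is what a molecule's vibrations keep at absolute zero; a barrier takes in its change from starting point to saddle point. In electronic energy 16.6 kcal/mol, with zero-point energy 15.9 kcal/mol: this reaction's correction comes to -0.7 kcal/mol. 99 reactions of the class are counted: their median correction is -0.7 kcal/mol, and four of five run from -0.8 kcal/mol to -0.5 kcal/mol. What to try on a further reaction of the class: take off 0.7 kcal/mol, allow a margin of 0.2 kcal/mol; at least four cases in five stayed inside that. Here: 15.9 kcal/mol with the median correction, 15.9 kcal/mol by the calculation: 0.0 kcal/mol apart, inside the margin.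

How often such an estimate holds was counted on some computed cases of the class; for further cases it may hold less often.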